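Start with what the drawn structures show. `O=c1[cH:6][c:3](C(F)(F)F)[cH:9][cH:2]o1` is a six-membered ring that holds one ring oxygen and a ring carbonyl group. C2 carries a hydrogen and is bonded to the ring oxygen. C6 also carries a hydrogen and stands next to the carbonyl carbon. C3, between C6 and C9, bears the trifluoromethyl group. In `[CH:8]#[C:4]C(C)=O`, the alkyne carbon C4 bears the acetyl group, and C8, at the other end of the triple bond, bears a hydrogen.

Which ends meet? The product `CC(=O)[C:4]1=[CH:8][C@@H:2]2[CH:9]=[C:3](C(F)(F)F)[C@H:6]1C(=O)O2` settles that: C6-C4 forms and C2-C8 forms, two new bonds. C6-C3 drops to a single bond, as does C9-C2, and C3-C9 rises to a double bond. C4-C8, a triple bond as drawn, is a double bond in the product.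

The drawings stop there, and three questions stay open. How high is the barrier of this step? What is its reaction energy? And how far do those two numbers differ from level to level on the same saddle point?

Before any number can be trusted, its origin has to be known. The saddle point and the minima on both sides were optimised at B3LYP-D3(BJ)/def2-SVP, and every other level used here is a single point on those geometries. The level is B3LYP-D3(BJ)/def2-SVP in the gas phase and the energies are given in electronic energy, unless something else is named; a barrier is counted from the separated molecules. On that footing, the step faces a barrier of 14.1 kcal/mol in electronic energy above the separated molecules at B3LYP-D3(BJ)/def2-SVP in the gas phase. The step as a whole comes with a reaction energy of -43.3 kcal/mol in electronic energy between the separate, relaxed molecules of the two sides at B3LYP-D3(BJ)/def2-SVP in the gas phase.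

Now keep the functional and exchange the basis set: what comes out? The calculation yields a barrier of 13.2 kcal/mol in electronic energy above the separated molecules at B3LYP-D3(BJ)/6-31G(d)//B3LYP-D3(BJ)/def2-SVP in the gas phase. For the two sides of the step, it yields a reaction energy of -43.6 kcal/mol in electronic energy between the separate, relaxed molecules of the two sides at B3LYP-D3(BJ)/6-31G(d)//B3LYP-D3(BJ)/def2-SVP in the gas phase. What is the shift in the barrier? In electronic energy in the gas phase, the change from B3LYP-D3(BJ)/def2-SVP to B3LYP-D3(BJ)/6-31G(d)//B3LYP-D3(BJ)/def2-SVP moves the barrier, counted from the separated molecules, by 1.0 kcal/mol, which counts as about the same.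

One more test remains: keep that basis set and exchange the functional. What is the barrier then? The same saddle point now stands at a barrier of 16.3 kcal/mol in electronic energy above the separated molecules at M06-2X/6-31G(d)//B3LYP-D3(BJ)/def2-SVP in the gas phase. The two sides of the step come with a reaction energy of -46.2 kcal/mol in electronic energy between the separate, relaxed molecules of the two sides at M06-2X/6-31G(d)//B3LYP-D3(BJ)/def2-SVP in the gas phase. And the shift against the geometry's own level? In electronic energy in the gas phase, the change from B3LYP-D3(BJ)/def2-SVP to M06-2X/6-31G(d)//B3LYP-D3(BJ)/def2-SVP raises the barrier, counted from the separated molecules, by 2.2 kcal/mol.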